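What happens, bond by bond, in the step `C[S@+:7]([CH2-:4])[CH2:5]/[CH:2]=[CH:8]/C1CCCC1>>C[S:7][CH2:4][C@H:8](C1CCCC1)[CH:2]=[CH2:5]`, and what is its barrier?

Sulfur S7 of the reactant bears a formal positive charge and three carbon groups: a methyl group, the methylene C4 with a formal negative charge, and the allylic methylene C5. C5 is joined to C2, and C2 is doubly bonded to C8, with the double bond drawn trans. C2 bears one hydrogen. C8 bears one hydrogen and a cyclopentyl group, a saturated ring of five carbons attached through one of them. S7 is a stereocentre as drawn, and the reactant has no other.

The step drawn here, read from left to right, is a [2,3]-sigmatropic rearrangement of an allylic sulfonium or ammonium ylide.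

The two formal charges sit on neighbouring atoms, S7 and C4, and the molecule as a whole is neutral. The reacting atoms are S7, C4, C5, C2 and C8, while the methyl group on S7 and the cyclopentyl group on C8 stand outside them. One bond forms and one bond breaks. C8-C4 forms, joining the charged methylene to the alkene carbon that bears the cyclopentyl group. C5-S7 breaks, which detaches the allylic methylene from sulfur. C2-C5 rises to a double bond and C8-C2 drops to a single bond. At the saddle point the reacting atoms form a ring of five atoms.

The product `[CH2:5]=[CH:2][C@H:8]([CH2:4][S:7]C)C1CCCC1` carries no formal charges. Its new features are a neutral sulfur bearing the methyl group and C4, a terminal double bond between C2 and C5, and a stereocentre at C8, which now bears C4, C2, hydrogen and the cyclopentyl group.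

Geometries from B3LYP-D3(BJ)/def2-SVP; on them electronic energies in the gas phase, barriers from the reactant at its lowest located minimum.

The barrier of this step: 1.9 kcal/mol at B3LYP/def2-SVP; 1.2 kcal/mol at B3LYP-D3(BJ)/def2-SVP; the move, -0.7 kcal/mol.

The 31 steps of its class computed alike show -0.6 kcal/mol in the median for that change, eight of ten between -1.5 kcal/mol and +0.1 kcal/mol: this step lies inside that span.

What to allow for on a next step of this class computed alike: 0.9 kcal/mol around the barrier at B3LYP/def2-SVP with the class's median added, as in eight of ten or more of these steps.

On this step itself 1.9 kcal/mol with the median added gives 1.3 kcal/mol, 0.1 kcal/mol from the 1.2 kcal/mol at B3LYP-D3(BJ)/def2-SVP: within that allowance; without the median added the miss is 0.7 kcal/mol; this step is itself among the 31 steps counted.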